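I begin with the drawing: `O=C(N[C@@H]1[C@@H]([OH:6])[C@H](O)[C@@H](CO)O[C@@H]1O)OCc1ccccc1.Cn1cc[n+:2]([C:5](C)=O)c1.CC(=O)[O-:1]>>C[C:5](=O)[O:6][C@H]1[C@H](O)[C@@H](CO)O[C@H](O)[C@@H]1NC(=O)OCc1ccccc1.CC(=O)[OH:1].Cn1cc[n:2]c1`. I read the groups around each reacting atom. The substrate carries a six-membered ring with one ring oxygen. O6 is a hydroxyl oxygen on that ring, and H6 is its hydrogen. The ring carbon bearing O6 has two ring carbons beside it. One of them carries the nitrogen of the benzyl carbamate group, and the other carries a second hydroxyl group. C5 is the carbonyl carbon of the acetyl group. It holds a methyl group and a carbonyl oxygen, and it is bonded to N2. N2 is a ring nitrogen of the acetyl methylimidazolium and bears the formal positive charge. O1 is an oxygen of the acetate and bears the formal negative charge.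

Now the changes. O6-C5 forms and C5-N2 breaks, and the acetyl group ends up on the substrate. O6-H6 breaks and H6-O1 forms, and the acetate becomes a neutral acid. N2 is left in a neutral ring. As drawn, the step is an acyl transfer from an acyl imidazolium ion to an alcohol, with a carboxylate taking the proton.

I write down what is open. How close is O6 to C5 in the transition structure? How much of C5-N2 remains there? Where does H6 sit between O6 and O1? How high is the step?

I take the reactant picture. The calculation shows a C5-N2 distance of 1.44 Å at the reactant end and an O6-H6 distance of 0.99 Å at the path's reactant end. Next picture. The computed structure shows O6-C5 at 1.86 Å and H6-O1 at 1.20 Å and C5-N2 at 1.51 Å and O6-H6 at 1.22 Å at the transition state. On the far side of the step I have an O6-C5 length of 1.34 Å at the product end of the path and an H6-O1 distance of 1.02 Å at the path's product end.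

Distances alone leave me short, and I want to know how far each bond has changed. I need one convention here: Wiberg bond orders were taken from GFN2-xTB. Around O6, the saddle point has O6-C5 with a bond order of 0.40 at the saddle point and O6-H6 with a bond order of 0.38. At O1 and N2, I read H6-O1 with a bond order of 0.44 and C5-N2 with a bond order of 0.84.

Now the energy, and I fix my terms: the measure is gas-phase electronic energy, from the minimum on the reactant side; at the reactant end the molecules form one complex. A neural network potential named OrbMol v2 produced both energies and geometries. The potential approximates ωB97M-V/def2-TZVPD. Each electronic energy holds a correction from a small network taught on similar steps at the potential's target DFT level. How high is the step? The calculation puts it at a barrier that comes to 9.9 kcal/mol. Where does it finish? I note an energy of reaction of -20.1 kcal/mol between the path's two minima, where the products lie together as one complex. The start is one located arrangement of the partners, in one conformer, which need not be the lowest. Electronic energies hold no zero-point energy, and a hydrogen moves in this step. The drawing leaves out a hydrogen bond from the former H6 to N2, present at the end. Not drawn is a hydrogen bond at all three points, from a hydroxyl hydrogen that stays on its atom to O1. Not drawn is a hydrogen bond at the saddle point and at the end, from a hydrogen on nitrogen that stays on its atom to a carbonyl oxygen (one bond from C5). The path ends with the imidazole off the carbon, and a shallow adduct in between cannot be ruled out at the reference level.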